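`C[CH:6]=[C:5]=O.CC(C)(C)OC[CH:9]=[O:8]>>CC(C)(C)OC[C@@H:9]1[C@@H:6](C)[C:5](=O)[O:8]1`

`O=[C:5]=[CH:6]Br.CC(C)(C)OC[CH:9]=[O:8]>>CC(C)(C)OC[C@@H:9]1[C@@H:6](Br)[C:5](=O)[O:8]1`

One class holds both reactions shown: taken from left to right as drawn, either one is a [2+2] cycloaddition of a ketene with a carbonyl compound to a beta-lactone.

The single change between the two reactions lies on C6: the methyl member has a methyl group there, the bromo member a bromo group. On the left-hand side of each reaction stand two separate molecules. One is the ketene, in which C5 carries a doubly bonded oxygen and a double bond to C6, and C6 carries a hydrogen and the varied group. The other is an aldehyde, the same in both members, whose carbonyl carbon C9 is double-bonded to O8 and joined through a methylene group to the oxygen of a tert-butyl ether. The right-hand side holds one molecule, a beta-lactone with a four-membered ring. Its ring runs from C5 through C6 and C9 to O8 and back to C5. For both members, two bonds stand on the right-hand side that the left-hand side lacks, C6-C9 and C5-O8, while C6-C5 drops to a single bond and C9-O8 drops to a single bond. The varied group sits directly on an atom whose bonds change, on both sides: on the ketene carbon C6 on the left, on the ring carbon C6, bonded to C5 and C9, on the right.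

What is compared throughout is the electronic reaction energy in the gas phase; at neither level is a structure relaxed again: reactants and products stand as optimised at B3LYP-D3(BJ)/def2-SVP; a reaction energy is, for both members, the difference between the separate, relaxed molecules of the two sides, left-hand side subtracted from right-hand side; two reaction energies within 1.0 kcal/mol of each other are too close to call; otherwise the more negative one is named as the lower. For the reaction energy at B3LYP-D3(BJ)/def2-SVP the calculation returns -36.0 kcal/mol for the methyl member and -39.7 kcal/mol for the bromo member: the bromo member is lower in reaction energy by 3.7 kcal/mol. The methyl member has a reaction energy of -36.7 kcal/mol at ωB97M-V/def2-TZVP, the bromo member one of -39.8 kcal/mol: a difference of 3.1 kcal/mol, and the bromo member lies lower. On paper, the bromo member's reaction forwards and the methyl member's backwards add up to an exchange, whose energy is the bromo member's reaction energy less the methyl member's. As the level changes, the methyl member's reaction energy shifts by -0.7 kcal/mol, the bromo member's by -0.1 kcal/mol; the difference was -3.7 kcal/mol and becomes -3.1 kcal/mol: a change of 0.6 kcal/mol. The count for this class covers 461 pairs built from 357 reactions: a pair's difference changes by a median of 0.4 kcal/mol, against 0.8 kcal/mol for a reaction energy alone, both as sizes; in eight pairs out of ten the change is 0.9 kcal/mol or less; ranking is possible at B3LYP-D3(BJ)/def2-SVP for 393 pairs: at ωB97M-V/def2-TZVP the ranking comes out the same in 382, opposite in none, too close to call in 11; that count includes this pair. For one more pair from the class, take the difference at ωB97M-V/def2-TZVP to be its value at B3LYP-D3(BJ)/def2-SVP: within 0.9 kcal/mol of that value eight times out of ten; of the 393 ranked pairs the ranking survives in 382; one reaction energy alone shifts by 0.8 kcal/mol in the median, at least double the 0.4 kcal/mol of a difference; what is measured is the change of level, not the error of either level. For this pair the rule is off by 0.6 kcal/mol, a miss within the 0.9 kcal/mol that covers eight pairs in ten; the ranking is the same both times: the bromo member lies lower at B3LYP-D3(BJ)/def2-SVP and at ωB97M-V/def2-TZVP.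

How often such an estimate holds was counted on some computed cases of the class; for further cases it may hold less often.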